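Read the groups off the drawing before anything else: `O=c1o[cH:6][cH:9][cH:5][cH:7]1.CS[CH:3]=[CH2:4]>>CS[C@H:3]1[C@H:6]2OC(=O)[C@H:7]([CH:5]=[CH:9]2)[CH2:4]1`. In the ring of `O=c1[cH:7][cH:5][cH:9][cH:6]o1`, C6 carries the ring oxygen, while C7 sits next to the carbonyl carbon. In `[CH2:4]=[CH:3]SC`, C3 carries the sulfur of the methylthio group, and C4 is a bare methylene end. Two bonds form, C7-C4 and C6-C3. In the drawn product, C4-C3, C5-C7 and C6-C9 have dropped to single bonds and C5-C9 has risen to a double bond.

The step drawn here, read from left to right, is a Diels-Alder reaction of a 2-pyrone with an alkene.

What can you forecast from these structures alone? The forecaster reasoned that the pairing of C4 with C7 and of C3 with C6 would be partly mismatched. It argued that this pairing and the ring's lost delocalization should push the barrier above that of a well-matched case. The forecaster pictured C7-C4 as the easy bond, a terminal methylene meeting a ring methine. The forecaster reasoned that C6-C3 would be the harder one, joining two heteroatom-bearing carbons. It expected C7-C4 to change before C6-C3. The transition state should sit roughly midway along the path. One continuous stage was expected as well, with no hidden intermediate and no shoulder.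

Now follow the path, starting from the reactant end. Unless the sentence names something else, read every energy as electronic energy at B3LYP-D3(BJ)/def2-SVP in the gas phase and every barrier as measured from the complex of the two partners. The bond orders are of Wiberg's kind, in the IAO basis.

Watch C7-C4 and C6-C3 here: 2% into the stretch of the path in which the bonds change, the electronic energy at B3LYP-D3(BJ)/def2-SVP in the gas phase stands at 11.5 kcal/mol above the complex of the two partners; C7-C4 is 2.61 Å long (bond order 0.06), C6-C3 is 2.67 Å long (0.05).

Where does the transition state lie? The transition state lies at 49% of the stretch of the path in which the bonds change. As for its position, the blind forecast that the transition state would be central holds: early or late is judged here by the bond orders: on average the two forming bonds have come 42% of their way at the transition state (early under 40%, late over 60%), which makes it central; the place on the way, in per cent of the stretch, is a second measure.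

How high is that saddle? In the calculation, the climb comes out as a 29.5 kcal/mol barrier above the complex of the two partners, in electronic energy at ωB97M-V/def2-TZVP//B3LYP-D3(BJ)/def2-SVP in the gas phase. Beside it stands a 26.9 kcal/mol barrier above the complex of the two partners, in electronic energy at B3LYP-D3(BJ)/def2-SVP in the gas phase. The blind forecast of 23.0 kcal/mol for the barrier in electronic energy above the complex of the two partners at B3LYP-D3(BJ)/def2-SVP in the gas phase lies 3.9 kcal/mol under the calculated value.

Do the two new bonds change one after the other, or side by side? The blind forecast that C7-C4 would change before C6-C3 along the path does not hold: along the path C7-C4 and C6-C3 change together. Each bond has its own mark on the stretch: C7-C4 reaches half of its change at 52% of the stretch of the path in which the bonds change, and C6-C3 reaches half of its change at 55% of that stretch.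

How many stages does the path have? The blind forecast that the path would run in one stage holds: the path has a single stage.

Now look once more at C7-C4 and C6-C3, on the far side of the saddle: 96% into the stretch of the path in which the bonds change, the electronic energy at B3LYP-D3(BJ)/def2-SVP in the gas phase stands at 4.2 kcal/mol below the complex of the two partners; C7-C4 is 1.71 Å long (bond order 0.89), C6-C3 is 1.70 Å long (0.89).

At 96% of that stretch the path is not yet at its end: the energy there lies 11.1 kcal/mol above the minimum at the product end of the path. The calculation gives a -15.3 kcal/mol reaction energy between the minima at the two ends of the path, in electronic energy at B3LYP-D3(BJ)/def2-SVP in the gas phase.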